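The bonds to make and break can be read off the drawn reaction, `CC/[CH:2]=[N+:9](/C)[O-:3].N#C[C:4]#[C:6]C#N>>CC[C@@H:2]1[N:9](C)[O:3][C:6](C#N)=[C:4]1C#N`. C2-C4 and O3-C6 are the new bonds, and neither has a counterpart on the left-hand side. C2-N9 drops to a single bond from the double bond drawn in the nitrone, and C4-C6 drops to a double bond from the triple bond drawn in the alkyne. N9-O3 is drawn as a single bond on both sides of the arrow. Nothing has to break outright: every bond drawn on the left has a place on the right, and every atom of both partners ends up in the product.

Look at the nitrone as a row of three atoms: C2, N9 and O3. C2 carries one hydrogen and an ethyl group, N9 carries a methyl group and a formal positive charge, and O3 carries a formal negative charge. The alkyne offers two atoms, C4 and C6, and each bears a cyano group. The two ends of the row, C2 and O3, are the atoms that take up C4 and C6. Three atoms and two atoms make the five-membered ring of the product, running C2, N9, O3, C6, C4 and back to C2. The alkyne carries the same group at each end, so its two carbons are interchangeable as drawn and one constitution of product can arise. In the product, C2 has four different neighbours, namely hydrogen, the ethyl group, N9 and C4, and it is a stereocentre. The formal charges of the nitrone are gone from the drawn product. Both new bonds belong to one step, and at the transition state the reacting atoms form a ring of five atoms. What does that step cost?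

No structure was relaxed in a solvent: each number there rests on single points at the gas-phase geometries and is set against the gas phase; energies are electronic, at B3LYP-D3(BJ)/def2-SVP, the barrier counted from the complex of the two partners; 0.5 kcal/mol or less counts as about the same. For this step the calculation gives a barrier of 10.0 kcal/mol in the gas phase. The ethyl group on C2 and the methyl group on N9 take no part in the bond changes. In the conductor-like model acetonitrile lowers the barrier by 1.5 kcal/mol and toluene lowers it by 0.8 kcal/mol. The two cyano groups are likewise drawn unchanged on both sides of the arrow. In SMD acetonitrile lowers the barrier by 2.1 kcal/mol and toluene lowers it by 1.0 kcal/mol. Between the conductor-like model and SMD the barrier differs most for acetonitrile: by 0.6 kcal/mol, SMD's being the lower. By charge is meant the IAO charge. The labelled atoms are C2, N9 and O3 of the nitrone and C4 and C6 of the alkyne: at them C2-C4 and O3-C6 form, C2-N9 drops to a single bond and C4-C6 drops to a double bond. Signs aside, the labelled atoms bear 0.20 e less charge at the transition state than at the reactant end of the path. In every 100 steps computed alike whose labelled atoms bear over 0.10 e less charge, signs aside, at the transition state, acetonitrile in the conductor-like model lowers the barrier in 31, raises it in 33 and leaves it about the same in 36: this step belongs to the 31 with the lower barrier; in SMD acetonitrile lowers this step's barrier.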